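Both reactants are tertiary allylic alcohols built on the same three-carbon frame. In the methyl member, `C/[CH:2]=[C:7](\C)[C:3](C)(C)[OH:6]`, the hydroxyl oxygen O6 sits on C3, which also bears two methyl groups. C3 is bonded to C7, which bears one methyl group and is double-bonded to C2. C2 bears one hydrogen and a methyl group. In the amino member, `C/[C:7](=[CH:2]\N)[C:3](C)(C)[OH:6]`, an amino group stands on C2 in place of that methyl group, and nothing else is changed. The products are `C[CH:2]([OH:6])[C:7](C)=[C:3](C)C` and `C[C:7]([CH:2](N)[OH:6])=[C:3](C)C`. Set against the reactants, they show what must happen: C2-O6 forms, C3-O6 breaks, C2-C7 drops to a single bond, the double bond is drawn between C7 and C3, and the reacting atoms form a ring of four atoms at the saddle point. The varied group therefore sits directly on the carbon that receives the oxygen.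

From the structures, the forecaster pictured a saddle point in which the three carbons would share a positive character while the oxygen would carry negative charge. The forecaster reasoned that anything able to steady positive character at the receiving carbon should help. A methyl group there was expected to give only mild help. The forecaster thought that the nitrogen lone pair would steady the reactant somewhat, but it reasoned that the same lone pair would give much stronger support at the saddle point. The amino member was therefore expected to have the lower barrier, by a moderate margin.

Before any energy, the conventions: the level is B3LYP-D3/TZVP in the gas phase and the energies are given in electronic energy, unless something else is named; a barrier is counted from the reactant as the data set optimised it on its own. The energies are the RGD1 data set's own, at B3LYP-D3/TZVP; the set assigned each saddle point to its reaction with a trained classifier and reports no path followed from any of them at a DFT level; bond orders and charges are ours, at B3LYP-D3(BJ)/def2-SVP on the data set's geometries. On the two barriers: the blind forecast that the amino member would have the lower barrier holds: the barrier in electronic energy at B3LYP-D3/TZVP in the gas phase (above the reactant as the data set optimised it on its own) for the amino member, 48.1 kcal/mol, is lower than that for the methyl member, 58.9 kcal/mol. The calculation finds that the barrier in electronic energy at B3LYP-D3/TZVP in the gas phase (above the reactant as the data set optimised it on its own) of the amino member lies 10.8 kcal/mol below that of the methyl member. On the size of that gap: the blind forecast of 6.0 kcal/mol for the gap by which the amino member would lie below the other, both barriers taken in electronic energy at B3LYP-D3/TZVP in the gas phase (above the reactant as the data set optimised it on its own), came out 4.8 kcal/mol too small.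

Now the two saddle points, side by side. For what comes next, bond orders are Wiberg bond orders in the IAO basis, at B3LYP-D3(BJ)/def2-SVP on the data set's geometries. The changed group stands on C2. The bond to ask about at once is C2-O6, and the calculation finds that the share of its change in bond order that C2-O6 has made at the transition state of the methyl member, 36%, is larger than that at the transition state of the amino member, 25%. The other carbon-oxygen bond is C3-O6, where the share of its change in bond order that C3-O6 has made at the transition state of the amino member, 72%, is larger than that at the transition state of the methyl member, 66%. Within each member the two bonds compare like this: at the transition state of the methyl member, C2-O6 is less advanced than C3-O6, and C3-O6 is further along than C2-O6 at the transition state of the amino member. On how evenly the bonds change, the calculation finds that the synchronicity at the transition state of the amino member, 0.52, is smaller than that at the transition state of the methyl member, 0.70. Averaged over the two bonds, the mean share of their change in bond order that the two forming and breaking bonds have made at the transition state of the methyl member, 51%, and that at the transition state of the amino member, 49%, are about the same, and the transition state is central in both members. For the two sides of the step, the calculation finds that the reaction energy in electronic energy at B3LYP-D3/TZVP in the gas phase (between the molecules of the two sides, each as the data set optimised it on its own) for the methyl member, 2.2 kcal/mol, and that for the amino member, 1.8 kcal/mol, are about the same.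

Which feature of C2-O6 goes with the lower barrier in these two members?

In this pair the lower barrier in electronic energy at B3LYP-D3/TZVP in the gas phase goes with the smaller share of its change in bond order that C2-O6 has made at the transition state.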